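`C[N+:7](C)([C@@H:4](c1ccccc1Cl)[CH:2]=[CH2:5])[O-:8]>>C[N:7](C)[O:8][CH2:5]/[CH:2]=[CH:4]/c1ccccc1Cl`

`CC(C)[C@H:4]([CH:2]=[CH2:5])[N+:7](C)(C)[O-:8]>>CC(C)/[CH:4]=[CH:2]/[CH2:5][O:8][N:7](C)C`

The two reactions shown share their class: either one, taken from left to right as drawn, is a [2,3]-Meisenheimer rearrangement of an allylic amine oxide.

The 2-chlorophenyl member and the isopropyl member share the same five labelled atoms: C2, C4, C5, N7 and O8. On the left-hand side of each, N7 carries two methyl groups and O8, with a formal positive charge on N7 and a formal negative charge on O8. N7 is also bonded to C4, which holds a hydrogen, the varied group and C2, and C2 is joined by a double bond to the methylene carbon C5. On the right-hand side of each stands an uncharged open chain in which O8 links the dimethylamino nitrogen N7 to the methylene carbon C5, and C2 joins C5 to C4. The new bond C5-O8 forms between the oxygen and the methylene end. C4-N7 breaks. C2-C4 rises to a double bond, and C5-C2 drops to a single bond. The one group changed is the group on C4: a 2-chlorophenyl ring in the 2-chlorophenyl member, an isopropyl group in the isopropyl member. On both sides of each reaction it sits directly on C4, an atom whose bonds change.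

Neither kind of energy has structures of its own: structures and harmonic frequencies are those of B3LYP-D3(BJ)/def2-SVP; the level B3LYP-D3(BJ)/def2-SVP and the gas phase are common to the four reaction energies; two reaction energies within 1.0 kcal/mol of each other are too close to call; otherwise the more negative one is named as the lower; both reaction energies are defined alike: the difference between the reactant and the product, each at its lowest located minimum, with the left-hand side subtracted; free energy is meant at 298.15 K, with each molecule as an ideal gas at 1 atm.

The reaction energies in electronic energy are -16.7 kcal/mol (the 2-chlorophenyl member) and -17.4 kcal/mol (the isopropyl member); the two differ by 0.7 kcal/mol: too close to call.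

In free energy the 2-chlorophenyl member shows a reaction energy of -18.8 kcal/mol, the isopropyl member one of -19.9 kcal/mol: the isopropyl member is lower in reaction energy by 1.1 kcal/mol.

Subtracting the 2-chlorophenyl member's reaction energy from the isopropyl member's gives the energy of a formal exchange: the isopropyl member's reaction forwards, the 2-chlorophenyl member's backwards.

The 2-chlorophenyl member's reaction energy shifts by -2.1 kcal/mol between electronic energy and free energy; the isopropyl member's shifts by -2.5 kcal/mol; that takes the difference from -0.7 kcal/mol to -1.1 kcal/mol: a change of 0.4 kcal/mol.

The count for this class covers 128 pairs built from 81 reactions: the median sizes are 1.8 kcal/mol for the shift of a reaction energy and 0.4 kcal/mol for the change of a difference; in eight pairs out of ten the change stays at 0.8 kcal/mol or less; a lower member is named in electronic energy in 81 pairs; in free energy that member stays lower in 70, gives way in none, and the call is too close in 11; this pair was itself counted for the class.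

On a further pair from this class, no correction is applied: the difference in electronic energy is taken over in free energy, and eight times out of ten that misses by 0.8 kcal/mol or less; the ranking is kept in 70 of 81 ranked pairs; one reaction energy alone shifts by 1.8 kcal/mol in the median, at least double the 0.4 kcal/mol of a difference; the accuracy of the harmonic treatment is not what these counts test.

The rule, applied to this pair, misses by 0.4 kcal/mol, within the 0.8 kcal/mol allowed; in electronic energy no lower member can be named, while in free energy the isopropyl member lies lower.

How often such an estimate holds was counted on some computed cases of the class; for further cases it may hold less often.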